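In `C[C:3](C[N:4](C)[C:7](=O)O)=[CH2:9]>>C[C@:3]1([CH2:9][C:7](=O)O)C[N:4]1C`, C7-C9 and N4-C3 have to be made and N4-C7 has to be broken. This step is classed by the bonds that change in it: a carbon-carbon bond forms, a carbon-nitrogen bond forms, a carbon-nitrogen bond breaks and a carbon-carbon double bond becomes a single bond; the other members are steps that start from one molecule, taken from two public data sets and computed anew, that share this pattern. For the class it counts which bonds change and which of them share an atom, nothing else in the molecule; no member has more than 10 non-hydrogen atoms.

The reactant is a neutral carbamic acid, drawn with no stereocentre. Its nitrogen N4 bears a methyl group, the carboxyl carbon C7 and a methylene group that links it to C3. C7 carries a carbonyl oxygen and a hydroxyl group, and it has no bond to any carbon. C3 is an alkene carbon with a methyl group and the linking methylene group on it, and its double bond runs to C9, a terminal methylene carbon with two hydrogens. N4 and C3 stand one carbon apart along the chain. In the step, C3-C9 drops to a single bond. The product is an aziridine, and its ring of three atoms holds N4, C3 and the linking methylene carbon. N4 now bears the methyl group and two ring carbons. C3 is a quaternary stereocentre, drawn with one configuration, and C9 is a methylene group that joins C3 to C7, the carbon of a carboxylic acid.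

Geometries from B3LYP-D3(BJ)/def2-SVP; on them electronic energies in the gas phase, barriers from the minimum at the reactant end of the path. From B3LYP/def2-SVP to B3LYP-D3(BJ)/def2-SVP this step's barrier goes from 72.2 kcal/mol to 71.8 kcal/mol: by -0.4 kcal/mol. The class's own record, 182 steps computed alike: a median move of -0.7 kcal/mol, eight of ten from -1.8 kcal/mol to +0.2 kcal/mol: this step lies inside that span. A median move of -0.7 kcal/mol is less than the scatter around it: the allowance counts for more than the median; take the barrier at B3LYP/def2-SVP of a next step computed alike and add the median of its class; the barrier at B3LYP-D3(BJ)/def2-SVP should lie within 1.1 kcal/mol of that: of the steps counted, eight of ten or more bear that out. Taken as it is, this step's barrier at B3LYP/def2-SVP misses the one at B3LYP-D3(BJ)/def2-SVP by 0.4 kcal/mol; the class's median added gives a sum of 71.5 kcal/mol, 0.3 kcal/mol away: within the allowance. The 182 steps counted include this step.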